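`C[N-:6][N+:1]#[C:4]C(F)(F)F.CN(C)C(=O)[C:9]#[CH:2]`

Look at the ring of atoms in which the bonds change: at the transition state the reacting atoms form a ring of five, C4, N1, N6, C2 and C9, and they come from this reaction: `C[N-:6][N+:1]#[C:4]C(F)(F)F.CN(C)C(=O)[C:9]#[CH:2]>>CN(C)C(=O)[c:9]1[c:4](C(F)(F)F)[n:1][n:6](C)[cH:2]1`.

What do you have on the left of the arrow? One partner is `C[N-:6][N+:1]#[C:4]C(F)(F)F`. Follow its chain C4, N1, N6. C4 carries the trifluoromethyl group and is drawn with a triple bond to N1. N1 bears a formal positive charge. N6 bears a formal negative charge and a methyl group, and a single bond joins it to N1. The other partner is `[CH:2]#[C:9]C(=O)N(C)C`. Its triple bond is C9-C2: C9 carries the dimethylamide group, and C2 carries one hydrogen.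

Which bonds must form? Set the two ends of the chain, C4 and N6, against the two ends of that triple bond, and you can see two new contacts. C4-C9 forms and N6-C2 forms in the same step, and one ring closes.

Which end goes to which? The product `CN(C)C(=O)[c:9]1[cH:2][n:6](C)[n:1][c:4]1C(F)(F)F` tells you: C4 is joined to C9, the carbon with the dimethylamide group, and N6 is joined to C2, the carbon with the hydrogen. That product is a pyrazole, a ring of five atoms with N1 and N6 as neighbours. The trifluoromethyl and dimethylamide groups stand on neighbouring ring carbons, C4 and C9, and the methyl group stays on N6.

What of the formal charges? As drawn, the product has none. And what breaks? Nothing does: C4-N1, N1-N6 and C9-C2 all stay on as bonds of the ring.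

How high is the barrier of this step? Each number in a solvent rests on single points at the gas-phase geometries, in electronic energy at B3LYP-D3(BJ)/def2-SVP, and is set against the gas phase; the barrier is counted from the complex of the two partners; up to 0.5 kcal/mol counts as about the same. The calculation gives a barrier of 11.9 kcal/mol in the gas phase. In the conductor-like model acetonitrile lowers the barrier by 1.7 kcal/mol and toluene lowers it by 0.9 kcal/mol. In SMD acetonitrile lowers the barrier by 2.0 kcal/mol and toluene lowers it by 1.4 kcal/mol. For each solvent the two continuum models, the conductor-like one and SMD, give barriers within 0.5 kcal/mol of each other. By charge is meant the IAO charge. The labelled atoms are N1, C2, C4, N6 and C9, the five atoms of the drawn pyrazole ring, and the bonds that change at them are the new C4-C9 and N6-C2 and the existing C4-N1, N1-N6 and C9-C2. The labelled atoms bear 0.17 e less charge, whatever its sign, at the transition state than at the reactant end of the path. Take 100 steps computed alike whose labelled atoms bear over 0.10 e less charge, signs aside, at the transition state: acetonitrile in the conductor-like model lowers the barrier in 30 of them, leaves it about the same in 35 and raises it in 35; this step is among the 30 with the lower barrier; in SMD acetonitrile lowers this step's barrier.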